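Two bonds have to break in `COc1ccc(-[c:9]2[n:3][s:7][c:5](=O)[o:6]2)s1>>COc1ccc([C:9]#[N+:3][S-:7])s1.O=[C:5]=[O:6]`: C9-O6 and S7-C5. As drawn, from left to right, this step is a loss of carbon dioxide from a 1,3,4-oxathiazol-2-one to a nitrile sulfide. The reactant has a five-membered heterocycle joined to a thiophene ring that carries a methoxy group. Going round the heterocycle, C9 is bonded to N3, N3 to S7, S7 to C5, C5 to O6 and O6 back to C9; C5 also bears the carbonyl oxygen, and C9 bears the thiophene ring. Breaking C9-O6 and S7-C5 cuts the ring into two fragments. One fragment is carbon dioxide, made of C5, O6 and the carbonyl oxygen, in which C5-O6 rises to a double bond. The other keeps C9, N3 and S7 on the thiophene ring, with C9-N3 drawn as a triple bond and formal charges on N3 and S7, positive and negative. How high is the saddle point between these two ends, and does that height stay one number once the kind of energy and the level of theory are varied? What does each choice do to the figure quoted as the barrier?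

The level is ωB97M-V/def2-TZVP//B3LYP-D3(BJ)/def2-SVP in the gas phase and the energies are given in electronic energy, unless something else is named; a barrier is counted from the reactant at its lowest located minimum. On this basis the step faces a barrier in electronic energy above the reactant at its lowest located minimum at ωB97M-V/def2-TZVP//B3LYP-D3(BJ)/def2-SVP in the gas phase that comes to 40.3 kcal/mol. With zero-point energy included, the same saddle point lies behind a barrier in electronic energy with zero-point energy above the reactant at its lowest located minimum at ωB97M-V/def2-TZVP//B3LYP-D3(BJ)/def2-SVP in the gas phase that comes to 38.2 kcal/mol. Enthalpy brings the next figure, a barrier in enthalpy above the reactant at its lowest located minimum at ωB97M-V/def2-TZVP//B3LYP-D3(BJ)/def2-SVP in the gas phase that comes to 38.7 kcal/mol. The free energy of activation is the free-energy difference between the transition state and the reactant, the quantity that enters a rate expression. For this step the calculation finds a barrier in free energy (harmonic, 1 atm) above the reactant at its lowest located minimum at ωB97M-V/def2-TZVP//B3LYP-D3(BJ)/def2-SVP in the gas phase that comes to 36.8 kcal/mol. A separate treatment of the low modes gives a barrier in free energy (low modes after Grimme, 1 atm) above the reactant at its lowest located minimum at ωB97M-V/def2-TZVP//B3LYP-D3(BJ)/def2-SVP in the gas phase that comes to 37.4 kcal/mol. Changing the standard state gives a barrier in free energy (harmonic, 1 M) above the reactant at its lowest located minimum at ωB97M-V/def2-TZVP//B3LYP-D3(BJ)/def2-SVP in the gas phase that comes to 36.8 kcal/mol for the harmonic case and a barrier in free energy (low modes after Grimme, 1 M) above the reactant at its lowest located minimum at ωB97M-V/def2-TZVP//B3LYP-D3(BJ)/def2-SVP in the gas phase that comes to 37.4 kcal/mol for the low-mode case.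

What becomes of the electronic barrier when the geometries stay in place and other levels supply the energy? On the geometries optimised at B3LYP-D3(BJ)/def2-SVP, the saddle point's and those of the minima on both sides, the barrier in electronic energy above the reactant at its lowest located minimum in the gas phase comes to 33.4 kcal/mol at B3LYP-D3(BJ)/def2-SVP, 32.1 kcal/mol at B3LYP-D3(BJ)/def2-TZVP, 37.5 kcal/mol at M06-2X/6-311+G(d,p), 39.9 kcal/mol at ωB97X-D/def2-SVP and 40.3 kcal/mol at ωB97M-V/def2-TZVP. Each of these levels can also be set against the level of the geometries. Within one functional, going from B3LYP-D3(BJ)/def2-SVP to B3LYP-D3(BJ)/def2-TZVP//B3LYP-D3(BJ)/def2-SVP, in electronic energy in the gas phase, lowers the barrier, counted from the reactant at its lowest located minimum, by 1.3 kcal/mol. With another functional and basis set, going from B3LYP-D3(BJ)/def2-SVP to M06-2X/6-311+G(d,p)//B3LYP-D3(BJ)/def2-SVP, in electronic energy in the gas phase, raises the barrier, counted from the reactant at its lowest located minimum, by 4.1 kcal/mol. With another functional on the same basis set, going from B3LYP-D3(BJ)/def2-SVP to ωB97X-D/def2-SVP//B3LYP-D3(BJ)/def2-SVP, in electronic energy in the gas phase, raises the barrier, counted from the reactant at its lowest located minimum, by 6.5 kcal/mol.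

Where does the step lead? The step has a reaction energy of 17.8 kcal/mol in electronic energy between the minima at the two ends of the path at ωB97M-V/def2-TZVP//B3LYP-D3(BJ)/def2-SVP in the gas phase. The geometry's own level shows a reaction energy of 8.1 kcal/mol in electronic energy between the minima at the two ends of the path at B3LYP-D3(BJ)/def2-SVP in the gas phase.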